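Let me start from what is drawn: `CC(C)C[C:4]1=[C:8](C)[CH2:7]S[CH2:3]1>>CC(C)C[c:4]1[c:8](C)[cH:7]s[cH:3]1.[H][H]`. The ring of the reactant has five atoms, one of them sulfur. C3 and C7 both stand on that sulfur. Each carries a hydrogen that must leave, H3 on C3 and H7 on C7. C4 sits beside C3 and bears the isobutyl group. C8 sits beside C7 and bears the methyl group. C4 and C8 share the ring double bond.

The step drawn here, read from left to right, is a loss of dihydrogen from a five-membered ring (a 1,4-elimination across the ring).

I commit to the bonds now. H3-C3 breaks. C7-H7 breaks. H3-H7 forms. C3-C4 and C8-C7 gain double-bond character, and C4-C8 drops to a single bond.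

How high is the climb? I take the forecaster's line on it. The forecaster reasoned that both carbon-hydrogen bonds would be stretched at the saddle point. It reasoned that the new hydrogen-hydrogen bond would form late. The forecaster pictured the two hydrogens approaching each other across the ring. It thought the sulfur bridge would keep them apart. The growing thiophene ring should ease the cost somewhat. The methyl and isobutyl groups should change little.

And where does the step end? The forecaster argued that forming a thiophene ring would pay less than forming a benzene ring. It reasoned that electronic energy would penalise trading two carbon-hydrogen bonds for one hydrogen-hydrogen bond. It expected a mildly uphill step.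

Now I need energies. Here the level is ωB97M-V/def2-TZVP//B3LYP-D3(BJ)/def2-SVP in the gas phase, energies are told in electronic energy and a barrier is measured from the reactant at its lowest located minimum, save where something else is named. The calculation gives a 63.7 kcal/mol barrier in electronic energy above the reactant at its lowest located minimum at ωB97M-V/def2-TZVP//B3LYP-D3(BJ)/def2-SVP in the gas phase. The blind forecast of 55.0 kcal/mol for the barrier in electronic energy above the reactant at its lowest located minimum at ωB97M-V/def2-TZVP//B3LYP-D3(BJ)/def2-SVP in the gas phase turned out 8.7 kcal/mol too low.

I keep the geometries and change only the way the energy is evaluated. Level after level on the same structures (the saddle point and the minima on both sides, from B3LYP-D3(BJ)/def2-SVP), the barrier in electronic energy above the reactant at its lowest located minimum in the gas phase reads 60.4 kcal/mol at B3LYP-D3(BJ)/def2-SVP, 68.0 kcal/mol at M06-2X/6-31G(d), 60.3 kcal/mol at PBE0-D3(BJ)/def2-SVP, 65.8 kcal/mol at ωB97X-D/def2-SVP and 63.7 kcal/mol at ωB97M-V/def2-TZVP. Next I compare each one with the level of the geometry. With B3LYP-D3(BJ)/def2-SVP as the reference, M06-2X/6-31G(d)//B3LYP-D3(BJ)/def2-SVP gives a barrier, counted from the reactant at its lowest located minimum, that is 7.6 kcal/mol higher, in electronic energy in the gas phase. In the same way, with B3LYP-D3(BJ)/def2-SVP as the reference, ωB97X-D/def2-SVP//B3LYP-D3(BJ)/def2-SVP gives a barrier, counted from the reactant at its lowest located minimum, that is 5.4 kcal/mol higher, in electronic energy in the gas phase. Then comes the third comparison: with B3LYP-D3(BJ)/def2-SVP as the reference, PBE0-D3(BJ)/def2-SVP//B3LYP-D3(BJ)/def2-SVP moves the barrier, counted from the reactant at its lowest located minimum, by no more than 0.1 kcal/mol, in electronic energy in the gas phase: the two values count as about the same.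

That settles the climb for me. I turn to the other end of the path. The step closes with a reaction energy that comes to 15.1 kcal/mol in electronic energy between the minima at the two ends of the path at ωB97M-V/def2-TZVP//B3LYP-D3(BJ)/def2-SVP in the gas phase. I also note a reaction energy that comes to 14.5 kcal/mol in electronic energy between the minima at the two ends of the path at B3LYP-D3(BJ)/def2-SVP in the gas phase. The separated products give a reaction energy that comes to 16.8 kcal/mol in electronic energy between the separate, relaxed molecules of the two sides at ωB97M-V/def2-TZVP//B3LYP-D3(BJ)/def2-SVP in the gas phase. The blind forecast of 10.0 kcal/mol for the reaction energy in electronic energy between the separate, relaxed molecules of the two sides at ωB97M-V/def2-TZVP//B3LYP-D3(BJ)/def2-SVP in the gas phase turned out 6.8 kcal/mol too low.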